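Start with the groups on and next to the reacting atoms, which you can read straight off the drawing: `Fc1ccccc1/[C:3]([CH3:8])=[CH:2]/[CH:4]=[O:7]>>Fc1ccccc1[C:3](=[CH2:8])/[CH:2]=[CH:4]\[OH:7]`. As drawn, from left to right, this step is a [1,5] sigmatropic shift of hydrogen from a methyl group, cis to the carbonyl group, to the oxygen of an enone or enal, giving a dienol. What do you have on the left? An enal: C4 carries one hydrogen and the carbonyl oxygen O7, and it is joined to C2, which carries one hydrogen and is double-bonded to C3. C3 holds two further substituents: the methyl carbon C8, with its three hydrogens, one of them H8, and a phenyl ring with fluorine ortho to the point of attachment. What do you have on the right? A dienol: C8 is a methylene end with two hydrogens, double-bonded to C3, and C2 and C4 share a double bond, with the hydroxyl group on C4 and O7 cis to C3 across that bond. Which bonds differ between the two sides? H8 passes from C8 to O7: H8-O7 is new on the product side, and H8-C8 is gone. Along the chain, C8-C3 rises to a double bond, C3-C2 drops to a single bond, C2-C4 rises to a double bond, and C4-O7 drops to a single bond. All energies are electronic energies in the gas phase; the two levels differ in how the energy is computed, not in the structures: the geometries are those of B3LYP-D3(BJ)/def2-SVP; each reaction energy is taken between the reactant and the product, each at its lowest located minimum. This step's reaction energy is 6.6 kcal/mol at M06-2X/def2-TZVP and 8.4 kcal/mol at ωB97M-V/def2-TZVP; the shift is +1.8 kcal/mol. Among the 153 steps counted for this class, the median shift is +1.8 kcal/mol, with eight of ten between +1.5 kcal/mol and +2.0 kcal/mol; this step, one of those counted, lies inside that span. With a further step of this class in hand, the estimate of the reaction energy at ωB97M-V/def2-TZVP is the value at M06-2X/def2-TZVP plus 1.8 kcal/mol, give or take 0.3 kcal/mol, that span's farthest reach from its median; it is the shift's spread that the margin measures: how near either level comes to the true value is another matter. Worked on this step, 6.6 kcal/mol plus 1.8 kcal/mol makes 8.4 kcal/mol: the value at ωB97M-V/def2-TZVP, to the tenth.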